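The task is to follow the step `COC(=O)[C:7]#[N+:3][S-:6].CC(=O)O[C:1]1=[CH:9]CCC1>>COC(=O)[C:7]1=[N:3][S:6][C@:1]2(OC(C)=O)CCC[C@H:9]12` along its path from the two reactants to the bicyclic product, and to say where its transition state lies and how high its barrier is.

Two bonds have to be made: C7-C9 forms and S6-C1 forms. As drawn, no bond has to be broken outright. Of the bonds already present, C7-N3 is drawn triple on the left and double on the right, and C9-C1 drops to a single bond.

Now the atoms. In the one reactant a chain runs from C7 through N3 to S6; C7 carries the methyl ester group, N3 bears the formal positive charge and S6 the formal negative charge. In the other reactant, C1 and C9 are the two alkene carbons of a ring; C1 carries the acetoxy group through its oxygen and C9 carries one hydrogen. That ring has five members, all of them carbon. The new bonds join C7 to C9 and S6 to C1, so a ring closes through C7, N3, S6, C1 and C9. The product has two five-membered rings that share one bond. C1 keeps the acetoxy group, C9 keeps its hydrogen and C7 keeps the ester group, while the formal charges on N3 and S6 are gone.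

As drawn, from left to right, this step is a 1,3-dipolar cycloaddition of a nitrile sulfide to an alkene.

For the numbers that come, the level is B3LYP-D3(BJ)/def2-SVP in the gas phase and the energies are given in electronic energy, unless something else is named; a barrier is counted from the complex of the two partners. By bond order is meant the Wiberg bond order in the IAO basis, by charge the IAO charge.

Where on the path does the transition state lie? The transition state lies at 24% of the stretch of the path in which the bonds change. Judged by how far the bond changes have come, the transition state is early. The path runs in one stage.

How high is that transition state? The climb comes out as a 10.5 kcal/mol barrier in electronic energy above the complex of the two partners at B3LYP-D3(BJ)/def2-SVP in the gas phase, and as a 14.0 kcal/mol barrier in electronic energy above the complex of the two partners at ωB97M-V/def2-TZVP//B3LYP-D3(BJ)/def2-SVP in the gas phase.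

Turning to the atoms that close the new bonds, C7 with C9 and S6 with C1, at 24% of the stretch of the path in which the bonds change the electronic energy at B3LYP-D3(BJ)/def2-SVP in the gas phase is 10.5 kcal/mol above the complex of the two partners, with C7-C9 at 2.26 Å (bond order 0.26), S6-C1 at 2.99 Å (0.16). Then, for the same pairs, C7 with C9 and S6 with C1, at 98% of that stretch the energy is -34.4 kcal/mol, with C7-C9 at 1.53 Å (bond order 0.97), S6-C1 at 2.11 Å (0.82).

At 98% of that stretch the path is not yet at its end: the energy there lies 7.2 kcal/mol above the minimum at the product end of the path. The step as a whole has a -41.6 kcal/mol reaction energy in electronic energy between the minima at the two ends of the path at B3LYP-D3(BJ)/def2-SVP in the gas phase. For steps of this kind the more reliable ωB97M-V/def2-TZVP puts the reaction energy about 10 kcal/mol lower than B3LYP-D3(BJ)/def2-SVP does, which would make it about -52 kcal/mol for this step.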